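On seeing `CC(=O)O` and `CC#CN` side by side, the forecaster thought of a four-centre ring closure between the carbonyl group and the triple bond. What do the drawn structures themselves say? In the labelled reaction `C[C:6](O)=[O:5].C[C:4]#[C:7]N>>C[C:4]1=[C:7](N)[C:6](C)(O)[O:5]1`, C6 is the carbonyl carbon of the acid and O5 its carbonyl oxygen. C7 is the alkyne carbon that bears the amino group, and C4 is the alkyne carbon that bears the methyl group. C6-C7 forms and O5-C4 forms, so the reacting atoms make a ring of four. C6-O5 drops to a single bond, and C7-C4 drops from a triple to a double bond. The product is one molecule, `CC1=C(N)C(C)(O)O1`.

What would have to be known to guess the barrier? The forecaster reasoned that the amino group would push electron density toward C4 and leave C7 depleted. It reasoned that the ring nevertheless would close with C7 on the carbonyl carbon and C4 on the carbonyl oxygen. The forecaster concluded that the amino group could then do little to ease the step, and it expected a high barrier for a closure of this kind. The forecaster thought that the hydroxyl and methyl groups on C6 would also work against the carbon-carbon bond.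

And the geometry? The forecaster assumed that both new bonds would form with like reluctance. It expected the oxygen-carbon contact to be the tighter of the two and the carbon-carbon contact to be the wider one. The forecaster pictured the ring and the triple bond as sitting in the middle of their change, so the transition state should be central.

Which distances does the saddle point have? The calculation gives C6-C7 at 1.81 Å and O5-C4 at 2.11 Å at the transition state. A distance alone does not say how much bond there is, and a definition is needed: by bond order is meant the Wiberg bond order in the IAO basis, by charge the IAO charge, at B3LYP-D3(BJ)/def2-SVP on the data set's geometries. With that in hand, the calculation gives a C6-C7 bond order of 0.50 at the transition state and an O5-C4 bond order of 0.22. On the shares of change: C6-C7 has made 53% of its change in bond order, and O5-C4 has made 23% of its change in bond order. The two new bonds thus form less evenly than the forecaster assumed, with C6-C7 ahead. The two old multiple bonds appear with a C6-O5 bond order of 1.23 and a C7-C4 bond order of 1.95. For the pair of new bonds, the two forming bonds have made 38% of their change in bond order on average.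

How high is the saddle point? A convention must be fixed before any energy: energies are given in electronic energy at B3LYP-D3/TZVP in the gas phase, unless something else is named, and a barrier is counted from the separate reactants, each as the data set optimised it on its own. The energies are the RGD1 data set's own, at B3LYP-D3/TZVP; the set assigned the saddle point to this reaction with a trained classifier and reports no path followed from it at a DFT level; bond orders and charges are ours, at B3LYP-D3(BJ)/def2-SVP on the data set's geometries. The calculation then gives a barrier of 48.4 kcal/mol in electronic energy at B3LYP-D3/TZVP in the gas phase (above the separate reactants, each as the data set optimised it on its own). How do the two sides compare? The calculation gives a reaction energy of -1.5 kcal/mol in electronic energy at B3LYP-D3/TZVP in the gas phase (between the molecules of the two sides, each as the data set optimised it on its own). For the way back it gives a reverse barrier of 50.0 kcal/mol in electronic energy at B3LYP-D3/TZVP in the gas phase (above the product as the data set optimised it on its own).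

Now the guesses, one at a time. On the height: the blind forecast of 37.0 kcal/mol for the barrier in electronic energy at B3LYP-D3/TZVP in the gas phase (above the separate reactants, each as the data set optimised it on its own) came out 11.4 kcal/mol too low. On the carbon-carbon distance: the blind forecast of 2.15 Å for C6-C7 at the transition state came out 0.34 Å too long. On the oxygen-carbon distance: the forecast of 1.95 Å for O5-C4 came out 0.16 Å too short. On the place of the saddle point: the blind forecast that the transition state would be central does not hold: the saddle point is early.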